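In the reaction `C[Si:8](C)(C)[C:3](C1CCCC1)=[O:4]>>C[Si:8](C)(C)[O:4][C:3]C1CCCC1`, the bond Si8-O4 forms. The bond Si8-C3 breaks. As drawn, from left to right, this step is a 1,2-shift of silicon from carbon to oxygen in an acylsilane. The reactant is one neutral molecule with no formal charge on any atom. Its silicon, Si8, carries three methyl groups and, as its fourth substituent, the carbonyl carbon C3. C3 has three neighbours: Si8, O4 by a double bond, and one carbon of a saturated five-membered carbocycle. It bears no hydrogen. O4 has C3 as its sole neighbour at the end of the carbonyl group. The ring carbon joined to C3 bears one hydrogen, and the other four ring atoms are methylene groups. The ring bonds, the bonds from Si8 to the methyl carbons and the carbon-hydrogen bonds all stand outside the list of bonds that change. C3 and O4 are directly bonded, so the silicon passes between two adjacent atoms. Beyond the two bonds already named, the remaining change lies in C3-O4, which drops to a single bond. The product contains the same atoms, again in one neutral molecule. New in it is the bond Si8-O4, with O4 now bridging Si8 and C3. C3 now bears two substituents, O4 and the ring carbon, and is drawn as a divalent carbon. Si8 has four substituents once more: the three methyl groups and O4. Gas phase, electronic energies, barriers from the reactant at its lowest located minimum; the geometries come from B3LYP-D3(BJ)/def2-SVP. -4.0 kcal/mol: by so much this step's barrier moves from B3LYP-D3(BJ)/def2-SVP, 37.4 kcal/mol, to B3LYP-D3(BJ)/def2-TZVP, 33.4 kcal/mol. The class's own record, 81 steps computed alike: a median move of -3.6 kcal/mol, eight of ten from -4.1 kcal/mol to -3.2 kcal/mol: this step lies inside that span. The barrier at B3LYP-D3(BJ)/def2-SVP with the class's median added came within 0.5 kcal/mol of the barrier at B3LYP-D3(BJ)/def2-TZVP in eight of ten or more of these steps: allow for as much on a next step of the class. On this step itself 37.4 kcal/mol with the median added gives 33.8 kcal/mol, 0.4 kcal/mol from the 33.4 kcal/mol at B3LYP-D3(BJ)/def2-TZVP: within that allowance; without the median added the miss is 4.0 kcal/mol; this step is one of the 81 steps counted.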